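`N#[C:6][C:4](N)=[C:5](O)[OH:8]`

Start with the groups as drawn: the double bond C4=C5 has an amino group and a cyano group, whose carbon is C6, on C4, and two hydroxyl groups, one of them with the oxygen O8, on C5: `N#[C:6][C:4](N)=[C:5](O)[OH:8]>>N[C:4]#[C:5]O.N#[C:6][OH:8]`. Sorted by what happens to the bonds, this step stands with steps that start from one molecule, from a public data set, recomputed at one level, in which likewise a carbon-oxygen bond forms, a carbon-carbon bond breaks, a carbon-oxygen bond breaks and a carbon-carbon double bond becomes a triple bond. Membership goes by the changing bonds and by which of them share an atom, not by what else the molecule bears; the largest member has 10 non-hydrogen atoms. The starting material is one open-chain molecule with no ring in it. C6 is joined to C4 by a single bond and to its nitrogen by a triple bond. The chain O8, C5, C4, C6 runs through all four reacting atoms, with O8 and C6 at its two ends. In this step O8-C6 forms, C4-C6 breaks and C5-O8 breaks, and C5-C4 rises to a triple bond. At the saddle point the four reacting atoms form a ring. One molecule gives two. One product, `N[C:4]#[C:5]O`, is an alkyne: across the new triple bond, C4 bears the amino group and C5 the remaining hydroxyl group. The other, `N#[C:6][OH:8]`, is cyanic acid: C6 now bears O8 as its hydroxyl group, beside its nitrogen. The two barriers told here count from the minimum at the reactant end of the path; in this class one molecule passes through the saddle point; all at B3LYP-D3(BJ)/def2-SVP in the gas phase, the geometries and harmonic frequencies too. Zero-point energy is what a molecule's vibrations keep at absolute zero; a barrier takes in its change from starting point to saddle point. The electronic barrier of this step, 88.4 kcal/mol, becomes 86.4 kcal/mol with zero-point energy: the correction amounts to -2.0 kcal/mol. 78 steps counted for the class: a median correction of -3.4 kcal/mol, four in five between -4.2 kcal/mol and -2.4 kcal/mol; this step's correction lies over that range. For a further step of the class: its electronic barrier less 3.4 kcal/mol, margin 1.0 kcal/mol: enough in at least four of five counted steps. For this step the median correction gives 85.0 kcal/mol, the computed barrier 86.4 kcal/mol: a gap of 1.4 kcal/mol, outside the margin.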